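`c1ccc([N+:2](=[CH2:3])[O-:4])cc1.CO[CH:9]=[CH2:8]`

Notes for later. The ring of atoms in which the bonds change is C3, N2, O4, C8, C9, and the whole step as drawn is `c1ccc([N+:2](=[CH2:3])[O-:4])cc1.CO[CH:9]=[CH2:8]>>CO[C@H:9]1[CH2:3][N:2](c2ccccc2)[O:4][CH2:8]1`. The step drawn here, read from left to right, is a 1,3-dipolar cycloaddition of a nitrone to an alkene.

Two molecules stand on the left. In the nitrone `c1ccc([N+:2](=[CH2:3])[O-:4])cc1`, N2 bears the phenyl ring and the formal plus charge, O4 bears the formal minus charge, and C3 is a methylene end double-bonded to N2. The alkene `CO[CH:9]=[CH2:8]` is methyl vinyl ether: C8 is its methylene end, and C9 carries one hydrogen and the methoxy group, with a double bond joining C9 and C8. One molecule stands on the right, the isoxazolidine `CO[C@H:9]1[CH2:3][N:2](c2ccccc2)[O:4][CH2:8]1`, with no formal charge on any atom.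

C3-C9 is a new bond, joining the carbon end of the nitrone to the alkene carbon with the methoxy group. O4-C8 is the other new bond, joining the nitrone oxygen to the methylene end of the alkene. C3-N2 drops to a single bond. C9-C8 drops to a single bond. In the product ring, the methoxy carbon C9 is bonded to C3, and the carbon on O4 is the unsubstituted C8. C9 is a stereocentre in the product, and the drawing gives it one configuration.

The geometries, the harmonic frequencies and the energies all come from one level, B3LYP-D3(BJ)/def2-SVP in the gas phase; the class is one in which two molecules become one; the two reaction energies told here are taken between the separate, relaxed molecules of the two sides, as the product side's energy less the reactant side's; 298.15 K, every species an ideal gas at 1 atm. A correction of +16.5 kcal/mol leads from this step's reaction energy of -31.3 kcal/mol in electronic energy to -14.8 kcal/mol in free energy. The entropy term alone comes to +13.4 kcal/mol: the product is one molecule where two moved and turned freely, and that motion is now vibration; beside the entropy term stands +3.1 kcal/mol of zero-point energy and thermal enthalpy. For the 22,021 computed steps of whatever class in which two molecules become one, the largest with 28 non-hydrogen atoms, the corrections centre on a median of +18.1 kcal/mol, with four in five between +16.1 kcal/mol and +19.7 kcal/mol; a step of an unknown class can go by this: add 18.1 kcal/mol to its electronic reaction energy, give or take 2.0 kcal/mol. That margin comes from the classes counted, most of them cycloadditions, and does not hold for every class: many steps that join two molecules add only about 15 kcal/mol. Among 493 counted steps of this class the median correction is +17.5 kcal/mol; +16.6 kcal/mol to +18.5 kcal/mol holds four in five; this step lies under that range. For a further step of the class: add 17.5 kcal/mol to its electronic reaction energy to obtain the one in free energy; margin 1.0 kcal/mol, as far as that range reaches from the median; what the margin covers is the correction's spread, not the error of a reaction energy. For this step the count of molecules alone leads to -13.2 kcal/mol, the calculation to -14.8 kcal/mol: a gap of 1.6 kcal/mol, inside the count's margin of 2.0 kcal/mol. The class's rule on this step: -31.3 kcal/mol plus 17.5 kcal/mol gives -13.8 kcal/mol, 1.0 kcal/mol from the computed -14.8 kcal/mol, inside the class's margin of 1.0 kcal/mol; on this step the class's rule is the closer of the two; since the class's margin is the longer side of the class's range, a step beyond the end nearer the median can still lie inside that margin.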